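`O=[C:5]=[CH:8]Cl.COc1ccccc1[CH:4]=[O:9]`

Let us start with what is drawn on the board. On one side stands chloroketene, `O=[C:5]=[CH:8]Cl`, with its central carbon C5 and its terminal carbon C8, which carries the chlorine. On the other side stands an aromatic aldehyde, with the carbonyl carbon C4 and the carbonyl oxygen O9. We have two such aldehydes, `COc1ccccc1[CH:4]=[O:9]` and `[O:9]=[CH:4]c1cc(F)cc(F)c1`. They share the carbonyl and differ in the ring attached to it: a 2-methoxyphenyl group in one member, a 3,5-difluorophenyl group in the other. Two bonds form, C8-C4 and C5-O9. The drawn product `COc1ccccc1[C@@H:4]1[O:9][C:5](=O)[C@@H:8]1Cl` holds a four-membered ring. The group we vary sits directly on C4, an atom that gains a bond. The methoxy group stands on the ring carbon next to the one bearing C4, and the two fluorines stand meta to that carbon.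

What should this change do? The forecaster pictured O9 attacking the electrophilic C5 with positive charge building on C4. The forecaster reasoned that this charge would spread into the attached ring. It reasoned that density fed into the ring should lower the barrier and that density drained from it should raise the barrier. The ortho methoxy group was expected to push its lone pair into the ring and to support the developing cation directly. The two meta fluorines were expected to act through their inductive pull and to leave the ring poorer in electrons. The forecaster concluded that both effects would point the same way: the 2-methoxyphenyl member should have the lower barrier, with a clear gap to the 3,5-difluorophenyl member.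

What follows is electronic energy at ωB97M-V/def2-TZVP on geometries from B3LYP-D3(BJ)/def2-SVP in the gas phase wherever nothing else is named, with each barrier counted from the separated molecules. The blind forecast that the 2-methoxyphenyl member would have the lower barrier holds: the barrier in electronic energy above the separated molecules at ωB97M-V/def2-TZVP//B3LYP-D3(BJ)/def2-SVP in the gas phase for the 2-methoxyphenyl member, 16.4 kcal/mol, is lower than that for the 3,5-difluorophenyl member, 19.1 kcal/mol. The size of the gap next: the blind forecast of 3.0 kcal/mol for the gap by which the 2-methoxyphenyl member would lie below the other, both barriers taken in electronic energy above the separated molecules at ωB97M-V/def2-TZVP//B3LYP-D3(BJ)/def2-SVP in the gas phase, came out 0.3 kcal/mol too large, which counts as a hit. From one member to the other, the barrier in electronic energy above the separated molecules at ωB97M-V/def2-TZVP//B3LYP-D3(BJ)/def2-SVP in the gas phase of the 2-methoxyphenyl member lies 2.7 kcal/mol below that of the 3,5-difluorophenyl member.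

Now we look at each member's transition state. By bond order is meant the Wiberg bond order in the IAO basis, at B3LYP-D3(BJ)/def2-SVP. The varied ring stands on C4. The bond to ask about is C8-C4, and then C5-O9. Set side by side, the two members are about the same in the mean share of their change in bond order that the two forming bonds have made, the share of its change in bond order that C8-C4 has made and the share of its change in bond order that C5-O9 has made, all at the transition state. Where on the path do the two saddle points stand? The transition state is early in both members. Which of the two forming bonds has moved on in each member? At the transition state of the 2-methoxyphenyl member, C5-O9 is further along than C8-C4, and C5-O9 is further along than C8-C4 at the transition state of the 3,5-difluorophenyl member. How evenly do the two bonds change? The synchronicity at the transition state of the 2-methoxyphenyl member, 0.55, is smaller than that at the transition state of the 3,5-difluorophenyl member, 0.66.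

The step ends at the closed rings, `COc1ccccc1[C@@H]1OC(=O)[C@@H]1Cl` for the 2-methoxyphenyl member and `O=C1O[C@H](c2cc(F)cc(F)c2)[C@@H]1Cl` for the 3,5-difluorophenyl member. On the board, the reaction energy in electronic energy between the separate, relaxed molecules of the two sides at ωB97M-V/def2-TZVP//B3LYP-D3(BJ)/def2-SVP in the gas phase for the 3,5-difluorophenyl member, -34.8 kcal/mol, is higher than that for the 2-methoxyphenyl member, -37.0 kcal/mol. Finally, we write up a second pair of barriers: the barrier in electronic energy above the separated molecules at B3LYP-D3(BJ)/def2-SVP in the gas phase for the 3,5-difluorophenyl member, 13.1 kcal/mol, is higher than that for the 2-methoxyphenyl member, 10.3 kcal/mol.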